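What could the forecaster see? The drawn structures, the bonds that change, the level and the medium. What could it not see? Any number of the calculation. I start from the same place, and I read the step as drawn: `COC(=O)Oc1cc[n:7][c:2]([N:3]=[N+:1]=[N-:6])c1>>COC(=O)Oc1cc[n:7]2[c:2](c1)[n:3][n:1][n:6]2`

The step drawn here, read from left to right, is an azide-tetrazole ring closure.

I read the atoms one at a time. N7 is the ring nitrogen. C2 is its neighbour and carries the chain N3, N1, N6. N6 is the free end of that chain. The carbonate group is attached through oxygen, on the ring carbon para to N7. One bond forms, N7-N6, and nothing breaks. The product has a five-membered ring fused to the six-membered one. C2-N3 and N1-N6 are the two other bonds to watch.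

Now the forecast. The forecaster reasoned that the lone pair of N7 would attack N6. It expected the azide chain to bend and swing N6 in toward N7. It thought that this bending would be the main cost of the climb. The forecaster judged the net effect of the carbonate group on N7 to be small and slightly deactivating. It expected a barrier close to that of the parent system. The forecaster expected N7-N6 at the saddle point to lie between the final single bond and the nonbonded separation of the reactant. It expected the step to run moderately downhill. It thought the bending would be largely accomplished at the saddle point. The forecaster concluded that the transition state would be central.

I turn to the calculation and fix the convention before any energy: the level is ωB97M-V/def2-TZVP//B3LYP-D3(BJ)/def2-SVP in the gas phase and the energies are given in electronic energy, unless something else is named; a barrier is counted from the reactant at its lowest located minimum.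

How high is the climb? The calculation gives a 20.3 kcal/mol barrier in electronic energy above the reactant at its lowest located minimum at ωB97M-V/def2-TZVP//B3LYP-D3(BJ)/def2-SVP in the gas phase. The blind forecast of 22.0 kcal/mol for the barrier in electronic energy above the reactant at its lowest located minimum at ωB97M-V/def2-TZVP//B3LYP-D3(BJ)/def2-SVP in the gas phase came out 1.7 kcal/mol too high, which counts as a hit.

The path has a single stage. Across the step I take a -3.5 kcal/mol reaction energy in electronic energy between the separate, relaxed molecules of the two sides at ωB97M-V/def2-TZVP//B3LYP-D3(BJ)/def2-SVP in the gas phase.

Now the geometry at the top of the path. The optimised saddle point has N7-N6 at 1.97 Å at the transition state. The forecast of 2.05 Å for N7-N6 came out 0.08 Å too long, which counts as a hit. The other end of the path has N7-N6 at 1.36 Å at the product end of the path.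

Next I need the yardstick for the electrons: the bond orders are of Wiberg's kind, in the IAO basis and the charges are IAO charges, at B3LYP-D3(BJ)/def2-SVP.

I put each charge beside its starting value. The two ends of the new bond begin as N7 with a charge of -0.32 e at the reactant end of the path and N6 with a charge of -0.13 e. The saddle point has N7 with a charge of -0.19 e at the transition state and N6 with a charge of -0.07 e.

Then the three bonds on my list. The calculation assigns a bond order of 0.45 for N7-N6, a bond order of 1.18 for C2-N3 and a bond order of 2.09 for N1-N6. N7-N6 has covered 37% of the way to its product bond order.

Where on the path does the saddle point lie? The blind forecast that the transition state would be central does not hold: the saddle point is early.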